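What is the barrier of the step `c1cc2c(cccc2cc1)-c1oc2ccc(O)c([CH:5]=[O:1])c2n1.[OH:3]C([C@@H]1CCC[N:2]1[C:4]1=[CH:8]COCC1)=O>>c1(nc2c([C@@H:5]([C@@H:8]3COCC/[C:4]3=[N+:2]3/CCC[C@H]3C(=O)[O-:3])[OH:1])c(ccc2o1)O)-c1c2c(ccc1)cccc2`, and what are the lengths of C5-C8 and H3-O3 at its transition state?

The forecaster could see the structures, the bonds that change, the level, the medium and what was asked, and it could see no number of the calculation. In kind, the step is an addition of a proline enamine to an aldehyde. In the reactants C4 carries N2 and is double-bonded to C8, C5 is the aldehyde carbon double-bonded to O1, and H3 stands on O3 of the carboxylic acid. Two bonds form and one breaks: C5-C8 and O1-H3 are new in the product, and H3-O3 is lost. As drawn, N2-C4 turns into a double bond, C4-C8 becomes single and O1-C5 drops to a single bond. The product carries a positive charge on N2 and a negative charge on O3.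

The forecaster pictured C8 attacking C5 while the acid delivered H3 to O1. In the forecaster's view the fused oxazole ring would activate the aldehyde. It judged the enamine a fairly good donor. The forecaster reasoned that separated charge would be unfavourable unless the proton moved along with carbon-carbon bond formation. The forecaster expected the acid's contact with O1 to stabilise the pair of reactants, and that stabilisation should raise the barrier. In the forecaster's view these points gave one figure for the barrier. The forecaster expected C5-C8 at the transition state to have a length typical of an enamine adding to an activated carbonyl under acid assistance. It expected the proton to be in flight but nearer the acid oxygen, with the acid only partly deprotonated. H3-O3 should therefore be stretched.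

Structures and energies stem from OrbMol v2, which is a neural network potential. Energies are gas-phase electronic energy, counted from the partners' complex, except where stated. For this addition the calculation finds a barrier of 13.9 kcal/mol. The blind forecast of 11.0 kcal/mol for the barrier lay 2.9 kcal/mol too low. Next comes a reaction energy of 3.1 kcal/mol from one end of the path to the other. A single starting conformer underlies the barrier.

Now the bonds, and Wiberg bond orders stem from GFN2-xTB. The bonds around C4 show a C4-C8 bond order of 1.31 at the transition state and an N2-C4 bond order of 1.39, beside an O1-C5 bond order of 1.35 for the aldehyde bond. The new carbon-carbon bond has a C5-C8 bond order of 0.44. Its length in the product is given by a C5-C8 distance of 1.58 Å in the path's last minimum, and the saddle point has C5-C8 at 1.97 Å in the transition structure. The guess of 2.02 Å for C5-C8 proved 0.05 Å too long.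

For the proton, H3-O3 at the transition state, 1.03 Å, is shorter than O1-H3, 1.51 Å. The two bonds to H3 carry an H3-O3 bond order of 0.68 in the transition structure and an O1-H3 bond order of 0.15. The bond that breaks has H3-O3 at 0.98 Å in the path's first minimum and an H3-O3 distance of 1.03 Å in the transition state. The forecast of 1.15 Å for H3-O3 came out 0.12 Å too long. The potential aims to copy ωB97M-V with def2-TZVPD. To agree with DFT on like steps, the energy of the saddle point was lowered by three tenths of a kcal/mol.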